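I look at the drawing before anything else: `CO/[CH:4]=[CH:5]/[CH:1]=[CH:7]/C.FC[CH:2]=[O:3]>>CO[C@@H:4]1[CH:5]=[CH:1][C@H:7](C)[O:3][C@H:2]1CF`. C4 carries the methoxy group, directly on the diene end. C7, the other diene end, carries a methyl group. C2 is the carbonyl carbon of the aldehyde, and it carries the fluoromethyl group. The second diene is `C/[CH:7]=[CH:1]/[CH:5]=[CH:4]/c1ccccc1`. Here the phenyl group stands on C4. The methyl group on C7 stays, and the aldehyde stays. That is the one change, and it sits on an atom that gains a bond.

I write down what must happen. C4-C2 forms. C7-O3 forms. C5-C1 rises to a double bond. C2-O3, C4-C5 and C1-C7 each drop to a single bond. The reacting atoms make a ring of six atoms at the transition state, exo in both members.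

Now the forecast from the structures alone. The forecaster reasoned that the aldehyde would pull on the diene, and that a richer diene would give a lower barrier. It expected methoxy to be the stronger donor. The forecaster reasoned that bonding C2 to C4 would be a mismatch for a donor on C4, and that this would penalize methoxy more. The forecaster judged that the stronger donor would still outweigh the mismatch. The forecaster expected the methoxy member to have the lower barrier, and it expected a definite gap between the two.

Unless the sentence names something else, read every energy as electronic energy at ωB97M-V/def2-TZVP on geometries from B3LYP-D3(BJ)/def2-SVP in the gas phase and every barrier as measured from the separated molecules. The blind forecast that the methoxy member would have the lower barrier does not hold: the barrier in electronic energy above the separated molecules at ωB97M-V/def2-TZVP//B3LYP-D3(BJ)/def2-SVP in the gas phase for the methoxy member, 25.8 kcal/mol, is higher than that for the phenyl member, 22.8 kcal/mol. On the size of the gap, the blind forecast of 2.0 kcal/mol for the gap by which the methoxy member would lie below the other, both barriers taken in electronic energy above the separated molecules at ωB97M-V/def2-TZVP//B3LYP-D3(BJ)/def2-SVP in the gas phase, came out 5.0 kcal/mol too large. The barrier in electronic energy above the separated molecules at ωB97M-V/def2-TZVP//B3LYP-D3(BJ)/def2-SVP in the gas phase of the phenyl member lies 3.0 kcal/mol below that of the methoxy member.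

I commit to that and go to the saddle points. The change stands on C4. The next bond to ask about is C4-C2, with C7-O3 beside it. The methoxy member shows C4-C2 at 2.08 Å and C7-O3 at 1.98 Å at the transition state of the methoxy member. The phenyl member shows C4-C2 at 2.12 Å and C7-O3 at 1.97 Å at the transition state of the phenyl member. Side by side, C4-C2 at the transition state of the methoxy member, 2.08 Å, is shorter than that bond at the transition state of the phenyl member, 2.12 Å.

Next I want bond progress. Bond orders are Wiberg bond orders in the IAO basis, at B3LYP-D3(BJ)/def2-SVP. The two members are about the same in the C7-O3 distance, the mean share of their change in bond order that the two forming bonds have made and the synchronicity, all at the transition state. Where does each saddle point sit on the path? The transition state is central in both members.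

Now the end of the step. The ring products are `CO[C@@H]1C=C[C@H](C)O[C@H]1CF` and `C[C@H]1C=C[C@@H](c2ccccc2)[C@H](CF)O1`. The reaction energy in electronic energy between the separate, relaxed molecules of the two sides at ωB97M-V/def2-TZVP//B3LYP-D3(BJ)/def2-SVP in the gas phase for the methoxy member, -25.6 kcal/mol, and that for the phenyl member, -26.3 kcal/mol, are about the same.

One last check on the barriers. The barrier in electronic energy above the separated molecules at B3LYP-D3(BJ)/def2-SVP in the gas phase for the methoxy member, 20.2 kcal/mol, is higher than that for the phenyl member, 17.5 kcal/mol.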